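The forecaster thought first of a carbon group hopping from one nitrogen to its neighbour. Let me set the drawing down for myself before I retell more: `C[C:5](C)=[N+:8]([NH-:4])[CH2:6]O>>C[C:5](C)=[N:8][NH:4][CH2:6]O`. The reactant is `C[C:5](C)=[N+:8]([NH-:4])[CH2:6]O`. N8 carries a formal positive charge. It is double-bonded to C5, bonded to N4, and bonded to C6. N4 carries the formal negative charge and one hydrogen. C6 is a methylene carbon with a hydroxyl group on it. The product is `C[C:5](C)=[N:8][NH:4][CH2:6]O`, with both formal charges gone. So what must change? C6-N8 breaks. C6-N4 forms. The three atoms C6, N8 and N4 make a ring of three at the transition state. That is all I can read off the drawing.

Now the forecaster's reasoning. The forecaster reasoned that cancelling both formal charges should make the product the more stable side. It reasoned that the oxygen next to the migrating carbon could feed electron density into that carbon, and that this would ease the loosening of both bonds to nitrogen. The forecaster argued that the two methyl-bearing carbon next to N8 would share the positive charge, and that this should steady the reactant a little. The forecaster concluded that such a strong drive should give an early transition state. It expected the breaking bond to be only somewhat stretched there, and it expected the forming bond to be long still. The forecaster thought that a three-membered arrangement would nonetheless cost bonding, so that the barrier should be neither tiny nor forbidding.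

I commit to that as the expectation. Now the geometry. At the saddle point the calculation gives lengths of 2.08 Å for C6-N8 and 2.23 Å for C6-N4 at the transition state. Both contacts of C6 are worth a second reading in terms of bonding. One convention before that: by bond order is meant the Wiberg bond order in the IAO basis, by charge the IAO charge, at B3LYP-D3(BJ)/def2-SVP on the data set's geometries. The calculation gives C6-N8 with a bond order of 0.32 at the transition state and C6-N4 with a bond order of 0.31. Next to them stands C5-N8 with a bond order of 1.64. On how far each has come: C6-N8 has made 66% of its change in bond order, and C6-N4 has made 29% of its change in bond order. On the pair as a whole: the two forming and breaking bonds have made 47% of their change in bond order on average. Where does the charge sit? The calculation gives N8 with a charge of -0.10 e, C6 with a charge of 0.09 e and N4 with a charge of -0.48 e.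

The geometry is done. How high is it? I need a convention for the energies: what follows is electronic energy at B3LYP-D3/TZVP in the gas phase wherever nothing else is named, with each barrier counted from the reactant as the data set optimised it on its own. The saddle point and the energies, at B3LYP-D3/TZVP, come from the RGD1 data set, which assigned the saddle point to this reaction with a trained classifier and reports no path followed from it at a DFT level; ours, on the data set's geometries, are the bond orders and charges, at B3LYP-D3(BJ)/def2-SVP. The data set lists this step in the opposite direction: the side told here as the reactant is the one that it lists as the product, and the barrier told here is counted from the data set's own energies of the saddle point and of that side. For the climb the calculation gives a barrier in electronic energy at B3LYP-D3/TZVP in the gas phase (above the reactant as the data set optimised it on its own) that comes to 47.5 kcal/mol. Between the two sides it gives a reaction energy of -30.5 kcal/mol in electronic energy at B3LYP-D3/TZVP in the gas phase (between the molecules of the two sides, each as the data set optimised it on its own). For the way back it gives a 77.9 kcal/mol reverse barrier in electronic energy at B3LYP-D3/TZVP in the gas phase (above the product as the data set optimised it on its own).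

Now I go item by item. On the breaking bond: the blind forecast of 1.85 Å for C6-N8 at the transition state is 0.23 Å shorter than the calculated value. On the forming bond: the forecast of 2.05 Å for C6-N4 is 0.18 Å shorter than the calculated value. On the place of the saddle point: the blind forecast that the transition state would be early does not hold: the saddle point is central. On the height: the blind forecast of 24.0 kcal/mol for the barrier in electronic energy at B3LYP-D3/TZVP in the gas phase (above the reactant as the data set optimised it on its own) lies 23.5 kcal/mol under the calculated value.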